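The forecaster could see the structures as drawn, the list of bonds that change, the level of theory and the medium, and it saw no number of any kind. What was there to read? The step as drawn is `CN(C)C(=O)[C:4]1=[C:7](C)[CH2:3][O:8][C:1](=O)[CH2:5]1>>CN(C)C(=O)[C:4]([C:7](C)=[CH2:3])=[CH2:5].O=[C:1]=[O:8]`. As drawn, from left to right, this step is a retro-hetero-Diels-Alder loss of carbon dioxide from a 3,6-dihydro-2-pyranone to a diene. The reactant holds a six-membered ring with an ester group built into it and one carbon-carbon double bond. That double bond, C4-C7, carries the dimethylamide group on C4 and a methyl group on C7. The methylene carbon C3 links C7 to the ring oxygen O8, and the methylene carbon C5 links C4 to the carbonyl carbon C1. Setting the two sides of the reaction against each other shows what must change: C5-C1 and C3-O8 break, C4-C7 drops to a single bond, C5-C4 and C7-C3 rise to double bonds, and O8-C1 rises to a double bond. The drawing stays silent on everything else that has to be known: how high the step stands, how far each bond stretches, and where on the path the transition state falls.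

The forecaster reasoned that the step would be thermally demanding. It thought the two bonds at stake were ordinary single bonds. It expected the stabilization of the carbon dioxide to be only partly felt at the transition state. The forecaster thought that the methyl group and the dimethylamide group would help a little by stabilizing the developing diene. It expected a barrier somewhat below that of the bare parent. The forecaster judged the allylic bond C3-O8 to be the weaker one, and it expected that bond to stretch further. C5-C1 should stretch less. Both bonds should stretch well beyond their resting lengths, yet the ring should not have opened entirely. The forecaster concluded that the transition state would be central.

Each of these claims now needs a number. How high is the step? Before any height can be read, its terms must be fixed: energies are given in free energy (harmonic, 1 atm) at ωB97M-V/def2-TZVP//B3LYP-D3(BJ)/def2-SVP in the gas phase, unless something else is named, and a barrier is counted from the minimum at the reactant end of the path. For this step the calculation arrives at a barrier of 43.5 kcal/mol in free energy (harmonic, 1 atm) above the minimum at the reactant end of the path at ωB97M-V/def2-TZVP//B3LYP-D3(BJ)/def2-SVP in the gas phase. The blind forecast of 35.0 kcal/mol for the barrier in free energy (harmonic, 1 atm) above the minimum at the reactant end of the path at ωB97M-V/def2-TZVP//B3LYP-D3(BJ)/def2-SVP in the gas phase was 8.5 kcal/mol too low. And where does the path end? The same calculation closes the step with a -3.6 kcal/mol reaction energy in free energy (harmonic, 1 atm) between the minima at the two ends of the path at ωB97M-V/def2-TZVP//B3LYP-D3(BJ)/def2-SVP in the gas phase.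

Next comes the geometry. What does the carbon-carbon bond C5-C1 start from? The optimised structure has C5-C1 at 1.52 Å at the reactant end of the path. And at the top of the climb? The computed geometry has C5-C1 at 1.73 Å at the transition state. The forecast of 2.10 Å for C5-C1 was 0.37 Å too long. What of the carbon-oxygen bond C3-O8? The path opens with C3-O8 at 1.43 Å at the reactant end of the path. Then the calculation reaches C3-O8 at 2.23 Å at the transition state. The forecast of 2.25 Å for C3-O8 was 0.02 Å too long, which counts as a hit.

Lengths still leave a question: how much of each bond has gone by that point? Answering it takes a measure of bonding, and charges are IAO charges and bond orders are Wiberg bond orders in the IAO basis, at B3LYP-D3(BJ)/def2-SVP. The computed structure shows C5-C1 with a bond order of 0.66 at the transition state and C3-O8 with a bond order of 0.27. What of the bonds that gain order, and the one that gives order up? The same structure has C5-C4 with a bond order of 1.24, C7-C3 with a bond order of 1.49 and O8-C1 with a bond order of 1.51. Beside them stands C4-C7 with a bond order of 1.36.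

Where does the charge sit on the atoms of the carbon-oxygen bond? For the oxygen the calculation sets -0.33 e on O8 at the reactant end of the path beside -0.45 e on O8 at the transition state. For the methylene carbon the same comparison has -0.05 e on C3 at the reactant end of the path beside -0.11 e on C3 at the transition state.

Does the path stop anywhere on the way? The path has a single stage. Which bond moves at which point of it? Along the path C3-O8 changes before C5-C1. How far has each bond come at the top? C5-C1 has made 32% of its change in bond order at the transition state, and C3-O8 has made 72% of its change in bond order. The two breaking bonds have made 52% of their change in bond order on average. The blind forecast that the transition state would be central holds: the transition state is central.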